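Let us begin with what sits on the reacting atoms of the two molecules on the board, `C[N+:6](=[CH2:3])[CH2-:2]` and `C[C:1](C1CCC1)=[CH2:7]`. In the dipole, N6 carries a methyl group and a formal positive charge, and it stands between two carbon ends. C3 is a methylene joined to N6 by a double bond, and C2 is a methylene with the formal negative charge. In the alkene the two ends look quite different: C1 bears a methyl group and a cyclobutyl ring, while C7 is a bare methylene.

Now we write out the whole reaction: `C[N+:6](=[CH2:3])[CH2-:2].C[C:1](C1CCC1)=[CH2:7]>>C[N:6]1[CH2:3][CH2:7][C@:1](C)(C2CCC2)[CH2:2]1`. Two bonds form, C3-C7 and C2-C1, and a five-membered ring closes through N6, C3, C7, C1 and C2. C3-N6 drops to a single bond, and so does C7-C1. In the product, `C[N:6]1[CH2:3][CH2:7][C@:1](C)(C2CCC2)[CH2:2]1`, C1 has four carbon neighbours: its methyl group, the cyclobutyl ring, C7 and C2.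

So where is the fork? Both paths make these same bonds and reach this same product. They go by two names, exo and endo, and the reference group for those names is the methyl group on C1.

The forecaster reasoned that with no conjugating group on the alkene only repulsion between groups could set endo and exo apart. The forecaster mistakenly pictured the cyclobutyl ring near the methyl group on nitrogen in the endo arrangement and in open space in the exo arrangement; with the methyl group on C1 as the reference, it is the other way round. In the forecaster's picture, the endo path should carry a small penalty from that contact. The forecaster expected that the exo path would have the lower barrier.

Unless the sentence names something else, read every energy as electronic energy at ωB97M-V/def2-TZVP on geometries from B3LYP-D3(BJ)/def2-SVP in the gas phase and every barrier as measured from the separated molecules. The blind forecast that the exo path would have the lower barrier does not hold: the barrier in electronic energy above the separated molecules at ωB97M-V/def2-TZVP//B3LYP-D3(BJ)/def2-SVP in the gas phase on the exo path, 1.7 kcal/mol, and that on the endo path, 2.1 kcal/mol, are about the same.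

Now let us walk each path up to its transition state, taking the forming bonds one path at a time. At the exo saddle point, C2-C1 at the exo transition state, 2.52 Å, is longer than C3-C7, 2.47 Å. Turning to the endo saddle point, C3-C7 at the endo transition state, 2.49 Å, and C2-C1, 2.49 Å, are about the same.

Lengths leave open how far each bond has come, and for that we want bond orders. Here bond orders are Wiberg bond orders in the IAO basis, at B3LYP-D3(BJ)/def2-SVP. Reading the exo structure that way, at the exo transition state, C3-C7 and C2-C1 are about equally far along. On the endo side of the board, C3-C7 and C2-C1 are about equally far along at the endo transition state. Where on the path do the two saddle points sit? The transition state is early in both paths. Setting the two structures side by side, the two paths are about the same in the C3-C7 distance, the share of its change in bond order that C3-C7 has made and the share of its change in bond order that C2-C1 has made, all at the transition state.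

Back to the energies, then, and to the gap between the two paths. The barrier in electronic energy above the separated molecules at ωB97M-V/def2-TZVP//B3LYP-D3(BJ)/def2-SVP in the gas phase of the endo path and that of the exo path lie 0.4 kcal/mol apart, which counts as about the same. The exo path and the endo path lie too close to name a winner.

Next comes the other end of each path: the reaction energy in electronic energy between the separate, relaxed molecules of the two sides at ωB97M-V/def2-TZVP//B3LYP-D3(BJ)/def2-SVP in the gas phase on the exo path, -72.5 kcal/mol, and that on the endo path, -72.5 kcal/mol, are about the same. One more entry goes on the board, beside the gap we just wrote down: the barrier in electronic energy above the separated molecules at B3LYP-D3(BJ)/def2-SVP in the gas phase on the exo path, -1.8 kcal/mol, and that on the endo path, -1.3 kcal/mol, are about the same.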